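The forecaster thought of charge on seeing this drawing: `CC(O[C@@:1]([NH2+:2][C@H]1[C@@H]2Cc3c([C@]1(CC=CC2)CC)cc(O)cc3)(Oc1ccccc1)[O-:6])(C)C.c1c[nH:10][c:4](=[O:9])cc1>>[C@H]1([NH:2][C@@:1](Oc2ccccc2)(OC(C)(C)C)[OH:6])[C@@H]2Cc3c(cc(O)cc3)[C@]1(CC=CC2)CC.c1ccc[n:10][c:4]1[OH:9]`

The change drawn is a proton relay through 2-pyridone that turns a zwitterionic tetrahedral adduct into the neutral one.

Read as a chemist reads a scheme, the drawing is simple enough. In the reactant C1 carries O6 with a negative charge, a phenoxy group, a tert-butoxy group and N2, which bears two hydrogens and a positive charge. One of those hydrogens is H2. N2 hangs on a polycyclic carbon skeleton with an ethyl group, a ring alkene and a phenol hydroxyl, and that skeleton looks the same on both sides of the arrow. The pyridone brings H10 on N10 and the carbonyl oxygen O9 on C4. Two bonds form, O6-H10 and H2-O9, and two break, N2-H2 and N10-H10.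

The forecaster reasoned that the negative oxygen and the positive nitrogen had nothing to screen them. It reasoned that O6 should be strongly basic and should pull H10 from the pyridone with almost no resistance. It thought the proton on N2 acidic, and O9 should turn much more basic once N10 lost H10. The forecaster concluded that the two transfers should reinforce each other. It expected little resistance overall, and the cost should come mainly from reorganising the contacts between the two molecules. It pictured one strongly downhill step with H10 in front, and the motion of H2 should govern the saddle point. The forecaster judged the transition state early for H2. It expected a moderate stretch in N2-H2 and a long H2-O9 contact.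

Now to the calculation. The origin of the coordinates and energies is the neural network potential OrbMol v2. The zero is the starting minimum, with gas-phase electronic energy, unless noted; in that minimum the molecules lie together as one complex.

For the step as a whole the calculation gives a -2.9 kcal/mol reaction energy from one end of the path to the other, where the products lie together as one complex. The height of the saddle point is a barrier that comes to 5.4 kcal/mol. The blind forecast of 3.0 kcal/mol for the barrier lies 2.4 kcal/mol under the calculated value. The barrier belongs to a single starting conformer.

Next comes the geometry, which is what a bench chemist can picture. Wiberg bond orders were computed with GFN2-xTB.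

The pyridone's proton comes up for inspection with an N10-H10 distance of 1.05 Å at the reactant end of the path and N10-H10 measuring 1.46 Å in the transition structure. On the oxygen of the adduct, the optimised structures show an O6-H10 distance of 1.08 Å in the transition state and O6-H10 measuring 0.99 Å at the end of the path. For the same hydrogen, the saddle point has an N10-H10 bond order of 0.25 at the transition state and an O6-H10 bond order of 0.60. The carbon-oxygen bonds at O6 and O9 show a C1-O6 bond order of 1.09 and an O9-C4 bond order of 1.35.

That leaves the ammonium proton. Its bond to nitrogen shows an N2-H2 bond order of 0.64. In terms of distance, the same bond has N2-H2 of length 1.04 Å at the reactant end of the path and N2-H2 measuring 1.13 Å at the transition state. The guess of 1.15 Å for N2-H2 is 0.02 Å longer than the calculated value.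

On the receiving oxygen of the pyridone, the saddle point has an H2-O9 bond order of 0.23. The distance for this contact appears as H2-O9 measuring 0.99 Å in the path's last minimum and H2-O9 measuring 1.44 Å in the transition state. The guess of 1.42 Å for H2-O9 is 0.02 Å shorter than the calculated value. The potential approximates ωB97M-V with def2-TZVPD. The energy of the saddle point was lowered by three tenths of a kcal/mol, to agree with DFT on steps of this kind.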